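One ring carbon of the reactant carries a phenyl group and a methoxymethyl group, and the reaction as drawn is `COC[C@:3]1(c2ccccc2)[CH2:1][C:5](=O)[O:6]1>>COC[C:3](c1ccccc1)=[O:6].O=[C:5]=[CH2:1]`.

The step drawn here, read from left to right, is a [2+2] cycloreversion of a beta-lactone to a ketene and a carbonyl compound.

What is the molecule on the left? It is a lactone whose four-membered ring holds three carbons and one oxygen. C3 bears the phenyl and methoxymethyl groups and is joined to O6 and C1. C1 is a methylene carbon with two hydrogens. C5 is the carbonyl carbon, bonded to C1 and O6.

What stands on the right? There are two molecules. One is a ketone, with the phenyl and methoxymethyl groups on its carbonyl carbon C3. The other is the parent ketene, whose methylene end C1 is doubly bonded to C5.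

Which bonds are gone? C1-C3 breaks and O6-C5 breaks. These two ring bonds share no atom.

Which bonds are new? No new pair of atoms is joined on the product side. C1-C5 rises to a double bond, and C3-O6 rises to a double bond.

What becomes of the stereocentre? C3 has four different neighbours in the reactant and a defined configuration as drawn. In the ketone, C3 has three neighbours and is no stereocentre.

The energies are electronic, in the gas phase; by reaction energy is meant the difference between the separate, relaxed molecules of the two sides; the two levels differ in how the energy is computed, not in the structures: the geometries are those of B3LYP-D3(BJ)/def2-SVP. From B3LYP-D3(BJ)/def2-SVP to B3LYP-D3(BJ)/def2-TZVP this step's reaction energy goes from 28.1 kcal/mol to 22.2 kcal/mol; that is a shift of -5.9 kcal/mol. Among the 167 steps counted for this class, the shift has a median of -5.9 kcal/mol, eight of ten from -7.3 kcal/mol to -5.4 kcal/mol; among those counted, this step lies inside that span. For a further step in this class, the estimate of the reaction energy at B3LYP-D3(BJ)/def2-TZVP is the value at B3LYP-D3(BJ)/def2-SVP less 5.9 kcal/mol, allowing 1.4 kcal/mol (how far that span reaches from its median); what the margin covers is the shift's spread among the counted steps, not the error of either level. On this step 28.1 kcal/mol less 5.9 kcal/mol gives 22.2 kcal/mol, which is the value computed at B3LYP-D3(BJ)/def2-TZVP to the tenth. For steps of this kind the more reliable ωB97M-V/def2-TZVP puts the reaction energy about 7 kcal/mol higher than B3LYP-D3(BJ)/def2-TZVP does, which would make it about +29 kcal/mol for this step.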